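What barrier and what reaction energy does the step `C[C:5]#[CH:7].COc1cccc([S:4][OH:3])c1>>COc1cccc([S@@:4](/[CH:7]=[CH:5]/C)=[O:3])c1` have at each of five levels of theory?

Two bonds have to form, C5-H3 and C7-S4, and one has to break, O3-H3. On the left, S4 carries the aryl ring with its methoxy group and also O3, and O3 carries H3. The alkyne has C7 at its terminal end, with one hydrogen, and C5 next to the methyl group. On the right, the former H3 stands on C5, which still carries the methyl group, and S4 stands on C7, which keeps its own hydrogen. The triple bond between C5 and C7 is a double bond in the product. The sulfur stays bonded to its oxygen, which carries no hydrogen on the right and is drawn doubly bonded there. The aryl ring is drawn alike on both sides.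

The step drawn here, read from left to right, is a syn addition of a sulfenic acid to an alkyne over five centres, giving the vinyl sulfoxide.

The saddle point and the minima on both sides were optimised at B3LYP-D3(BJ)/def2-SVP, and every other level here is a single point on those structures. Three questions stay open. What does each single point do to the barrier? How high is the barrier at each level? What reaction energy belongs to each level?

Here the level is B3LYP-D3(BJ)/def2-SVP in the gas phase, energies are told in electronic energy and a barrier is measured from the separated molecules, save where something else is named.

The shifts come first, one functional after another. To begin with, set against B3LYP-D3(BJ)/def2-SVP, M06-2X/6-31G(d)//B3LYP-D3(BJ)/def2-SVP raises the barrier, counted from the separated molecules, by 5.4 kcal/mol; both barriers are in electronic energy in the gas phase. The second single point brings a shift of the other sign: set against B3LYP-D3(BJ)/def2-SVP, PBE0-D3(BJ)/def2-TZVP//B3LYP-D3(BJ)/def2-SVP lowers the barrier, counted from the separated molecules, by 2.1 kcal/mol; both barriers are in electronic energy in the gas phase. Third in line, set against B3LYP-D3(BJ)/def2-SVP, ωB97M-V/def2-TZVP//B3LYP-D3(BJ)/def2-SVP raises the barrier, counted from the separated molecules, by 5.4 kcal/mol; both barriers are in electronic energy in the gas phase. For the fourth single point, set against B3LYP-D3(BJ)/def2-SVP, ωB97X-D/6-311+G(d,p)//B3LYP-D3(BJ)/def2-SVP raises the barrier, counted from the separated molecules, by 7.9 kcal/mol; both barriers are in electronic energy in the gas phase.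

Now the barriers themselves, in the same order of levels. On the geometries optimised at B3LYP-D3(BJ)/def2-SVP, the saddle point's and those of the minima on both sides, the barrier in electronic energy above the separated molecules in the gas phase comes to 11.1 kcal/mol at B3LYP-D3(BJ)/def2-SVP, 16.5 kcal/mol at M06-2X/6-31G(d), 9.0 kcal/mol at PBE0-D3(BJ)/def2-TZVP, 16.5 kcal/mol at ωB97M-V/def2-TZVP and 19.0 kcal/mol at ωB97X-D/6-311+G(d,p).

What separates the product from the two reactants in energy? The step carries a -23.9 kcal/mol reaction energy in electronic energy between the separate, relaxed molecules of the two sides at B3LYP-D3(BJ)/def2-SVP in the gas phase. The first single point assigns it a -24.5 kcal/mol reaction energy in electronic energy between the separate, relaxed molecules of the two sides at M06-2X/6-31G(d)//B3LYP-D3(BJ)/def2-SVP in the gas phase. The second comes to a -35.0 kcal/mol reaction energy in electronic energy between the separate, relaxed molecules of the two sides at PBE0-D3(BJ)/def2-TZVP//B3LYP-D3(BJ)/def2-SVP in the gas phase. The third gives the step a -28.7 kcal/mol reaction energy in electronic energy between the separate, relaxed molecules of the two sides at ωB97M-V/def2-TZVP//B3LYP-D3(BJ)/def2-SVP in the gas phase. The fourth closes the series with a -22.0 kcal/mol reaction energy in electronic energy between the separate, relaxed molecules of the two sides at ωB97X-D/6-311+G(d,p)//B3LYP-D3(BJ)/def2-SVP in the gas phase.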